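One bond has to be made and one has to be broken in `CC(C)(C)/[C:5](=[CH:4]/[CH:3]=[N:6]/C)[O:1][C:8](C)=O>>CC(C)(C)[C:5](/[CH:4]=[CH:3]\[N:6](C)[C:8](C)=O)=[O:1]`. N6-C8 forms and O1-C8 breaks. C8 is the carbonyl carbon of an acetyl group. On the left it is attached to O1, the oxygen on C5; on the right it is attached to N6, so the acetyl group passes from oxygen to nitrogen within one molecule. Between O1 and N6 lies a chain of three carbons, C5, C4 and C3, and this chain has to take up the change in bonding. In the reactant, C5 and C4 are joined by a double bond and C3 and N6 by another, with a single bond from C3 to C4. C5 also carries a tert-butyl group, and N6 a methyl group. As drawn, O1 and C3 stand on the same side of the double bond between C5 and C4. In the product O1 is attached to C5 alone: C5-O1 rises to a double bond, and C5 is the carbon of a ketone. N6 there holds three single bonds, to the methyl group, to C8 and to C3: N6-C3 drops to a single bond, and N6 is the nitrogen of an amide. Between these two ends, C4-C5 drops to a single bond and C3-C4 rises to a double bond, with C5 and N6 on the same side of it as drawn. Of the six bonds that change, one forms, one breaks and four change their order, and each of the four lies along the chain from O1 to N6. No bond to hydrogen changes, and no atom bears a formal charge on either side.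

No structure was relaxed in a solvent: each number there rests on single points at the gas-phase geometries and is set against the gas phase; energies are electronic, at B3LYP-D3(BJ)/def2-SVP, the barrier counted from the minimum at the reactant end of the path; 0.5 kcal/mol or less counts as about the same. For the passage of C8 from O1 to N6 the calculation finds a barrier of 7.4 kcal/mol in the gas phase. With the conductor-like model, acetonitrile lowers the barrier by 2.2 kcal/mol; toluene lowers it by 1.1 kcal/mol. With SMD, acetonitrile lowers the barrier by 2.2 kcal/mol; toluene lowers it by 1.3 kcal/mol. Which of the two continuum models is used, the conductor-like one or SMD, moves the barrier by no more than 0.5 kcal/mol for either solvent. The acetyl group keeps its methyl group and its carbonyl oxygen on both sides of the arrow. Charges are IAO charges. The labelled atoms are, as drawn, the oxygen O1, the chain carbons C5, C4 and C3, the nitrogen N6 and the acetyl carbon C8; at them N6-C8 forms and O1-C8 breaks, C5-O1 and C3-C4 rise to double bonds, and C4-C5 and N6-C3 drop to single bonds. At the transition state the labelled atoms bear about as much charge, signs aside, as at the reactant end of the path. Of every 100 steps computed alike whose labelled atoms bear about as much charge, signs aside, at the transition state, acetonitrile in the conductor-like model lowers the barrier in 46, leaves it about the same in 36 and raises it in 18: this step is one of the 46 with the lower barrier; in SMD acetonitrile lowers this step's barrier.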